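Start with what the drawing gives you, `N#Cc1cccc([C@H:3]2[CH:5]=[CH:2][CH2:7][C:8](=O)[O:9]2)c1>>N#Cc1cccc(/[CH:3]=[CH:5]\[CH:2]=[CH2:7])c1.O=[C:8]=[O:9]`: a benzene ring with a cyano group sits on C3, and a carbonyl oxygen sits on C8. The step drawn here, read from left to right, is a retro-hetero-Diels-Alder loss of carbon dioxide from a 3,6-dihydro-2-pyranone to a diene.

What is the reactant, `N#Cc1cccc([C@H:3]2[CH:5]=[CH:2][CH2:7][C:8](=O)[O:9]2)c1`? It is a cyclic ester with a six-membered ring made of C3, C5, C2, C7, C8 and O9. C8 is the carbonyl carbon, bonded to its carbonyl oxygen, to the ring oxygen O9 and to C7. C7 is a methylene group between C8 and C2. C2 and C5 share the one carbon-carbon double bond of the ring, and each bears one hydrogen. C3 holds O9, C5, one hydrogen and the benzene ring, and it is the one stereocentre of the molecule. The cyano group stands meta to C3 on the benzene ring.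

Which bonds change? Two bonds break, C7-C8 and C3-O9, so the ring is cut at two places. C2-C5 drops to a single bond. C7-C2 rises to a double bond, and so does C5-C3. O9-C8 also rises to a double bond.

What comes out? One product is carbon dioxide, `O=[C:8]=[O:9]`, which holds C8 and O9. The other is the open-chain diene `[CH2:7]=[CH:2]/[CH:5]=[CH:3]\c1cccc(C#N)c1`. Its C7 is now a terminal methylene group. Its C3 bears the benzene ring and one hydrogen, and is no longer a stereocentre. As drawn, the benzene ring and C2 stand cis across the new double bond at C3.

Barriers from the reactant at its lowest located minimum, in electronic energy, in the gas phase, on geometries optimised at B3LYP-D3(BJ)/def2-SVP. This step's barrier is 39.6 kcal/mol at B3LYP/def2-SVP and 38.3 kcal/mol at B3LYP-D3(BJ)/def2-SVP: it moves by -1.3 kcal/mol. Eight of ten of the 476 steps of its class computed alike show a move between -1.7 kcal/mol and -0.1 kcal/mol, with a median of -1.0 kcal/mol: this step lies inside that span. In eight of ten or more of these steps the class's median, added to the barrier at B3LYP/def2-SVP, gave the barrier at B3LYP-D3(BJ)/def2-SVP to within 0.9 kcal/mol: on a next step of the class computed alike allow for that much. For this step too the sum came within the allowance: 38.6 kcal/mol, 0.3 kcal/mol from its barrier at B3LYP-D3(BJ)/def2-SVP.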